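`CC[N+:8](=[CH2:1])[O-:6].c1cc(C[C:5]#[CH:3])co1>>CC[N:8]1[CH2:1][CH:3]=[C:5](Cc2ccoc2)[O:6]1`

`CC[N+:8](=[CH2:1])[O-:6].COC(=O)OC[C:5]#[CH:3]>>CC[N:8]1[CH2:1][CH:3]=[C:5](COC(=O)OC)[O:6]1`

Read from left to right, both reactions drawn here are of one class: each is a 1,3-dipolar cycloaddition of a nitrone to an alkyne.

Both reactions share the same nitrone, in which N8 carries an ethyl group, a formal positive charge and O6 with a formal negative charge, and is double-bonded to the methylene carbon C1. Both also share the same reacting alkyne unit: a terminal triple bond C3-C5, with hydrogen on C3 and a methylene carbon on C5. In the 3-furyl member and in the methoxycarbonyloxy member alike, C1-C3 and O6-C5 form, and no bond breaks as drawn. C1-N8 drops to a single bond, and C3-C5, a triple bond in the alkyne, stands as a double bond in the product. The one group that is changed hangs on the methylene carbon attached to C5: a furan ring, bonded through a ring carbon, in the 3-furyl member, and a carbonate unit, bonded through oxygen and ending in a methoxy group, in the methoxycarbonyloxy member. It stands on no reacting atom; one carbon lies between it and C5. Each product is a dihydroisoxazole, a ring of five atoms running N8, C1, C3, C5, O6 and back to N8, with the ethyl group on N8 and the substituted methylene carbon on C5.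

A barrier means, for both members, the height above the separated molecules; the energies at both levels rest on the geometries optimised at B3LYP-D3(BJ)/def2-SVP; at 1.0 kcal/mol or less a gap counts as too close to call; electronic energy and the gas phase hold for every barrier here.

The barriers at B3LYP-D3(BJ)/def2-SVP are 5.8 kcal/mol for the 3-furyl member and 4.0 kcal/mol for the methoxycarbonyloxy member; the gap is 1.8 kcal/mol, and the lower barrier is the methoxycarbonyloxy member's.

The 3-furyl member's barrier stands at 11.1 kcal/mol and the methoxycarbonyloxy member's at 9.3 kcal/mol at B3LYP-D3(BJ)/def2-TZVP; the methoxycarbonyloxy member's is the lower by 1.8 kcal/mol.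

Set against B3LYP-D3(BJ)/def2-SVP, B3LYP-D3(BJ)/def2-TZVP moves the 3-furyl member's barrier by +5.3 kcal/mol and the methoxycarbonyloxy member's by +5.3 kcal/mol: taken as the methoxycarbonyloxy member's barrier less the 3-furyl member's, the gap is -1.8 kcal/mol before the change and after, no move to the tenth.

Among 266 counted pairs that 274 reactions of the class form, a single barrier moves by a median of 4.9 kcal/mol, the gap of a pair by a median of 0.4 kcal/mol, signs left aside; eight of ten gaps keep within 0.8 kcal/mol; 183 of the pairs have a gap that is called at B3LYP-D3(BJ)/def2-SVP: at B3LYP-D3(BJ)/def2-TZVP the order is kept in 165 of these, turned round in none and too close to call in 18; this pair is one of those counted.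

For a further pair of this class, the gap at B3LYP-D3(BJ)/def2-SVP stands for the gap at B3LYP-D3(BJ)/def2-TZVP, give or take 0.8 kcal/mol in eight cases of ten; against a gap's 0.4 kcal/mol, a barrier's own median move is 4.9 kcal/mol: twice as much or more; what is counted is how the change of level carries through a pair, not the error of either level.

Here the gap moves by 0.0 kcal/mol and so lies within the 0.8 kcal/mol that eight of ten keep; the pair's order holds: the methoxycarbonyloxy member has the lower barrier at B3LYP-D3(BJ)/def2-SVP and at B3LYP-D3(BJ)/def2-TZVP.

How often such an estimate holds was counted on some computed cases of the class; for further cases it may hold less often.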